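Bonds to track in `Fc1ccccc1[C:3]1=[C:2](Cl)[C@@H:7]2CC[C@H:5]1[C:8]2=[O:1]>>[O+:1]#[C-:8].Fc1ccccc1[C:3]1=[CH:5]CC[CH:7]=[C:2]1Cl`: C7-C8 and C5-C8 break, C7-C2 rises to a double bond, C3-C5 rises to a double bond, C8-O1 rises to a triple bond, and C2-C3 drops to a single bond. Between atoms that start apart, nothing forms. Reading the reactant: C8 is a carbonyl carbon, and it is a one-atom bridge joining C5 and C7. The six-membered ring runs through C5, C3, C2, C7 and two methylene carbons. C2 carries the chlorine and C3 the ortho-fluorophenyl group. C8 stays bonded to O1 and leaves as carbon monoxide, and the six-membered ring remains, now with its two double bonds next to each other. The step drawn here, read from left to right, is a cheletropic loss of carbon monoxide from a cyclic ketone to a diene.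

Note to self on where the structures come from: the saddle point and the minima on both sides were optimised at B3LYP-D3(BJ)/def2-SVP, and every other level here is a single point on those structures. Open questions for this one saddle point. How high is it at the level of the geometry? What do the two single-point levels give for it? And how far does each of them sit from the geometry's own value?

For the energies, the level is B3LYP-D3(BJ)/def2-SVP in the gas phase, the energies are given in electronic energy and a barrier is counted from the reactant at its lowest located minimum, unless something else is named. The starting figure for this step is a barrier of 37.1 kcal/mol in electronic energy above the reactant at its lowest located minimum at B3LYP-D3(BJ)/def2-SVP in the gas phase. The first single point gives a barrier of 36.7 kcal/mol in electronic energy above the reactant at its lowest located minimum at B3LYP/6-31G(d)//B3LYP-D3(BJ)/def2-SVP in the gas phase. The second single point has a barrier of 41.4 kcal/mol in electronic energy above the reactant at its lowest located minimum at PBE0-D3(BJ)/def2-TZVP//B3LYP-D3(BJ)/def2-SVP in the gas phase.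

Now the two ends of the step, with the reactant on one side and carbon monoxide and the diene as separate molecules on the other. The reference value here is a reaction energy that comes to 14.1 kcal/mol in electronic energy between the separate, relaxed molecules of the two sides at B3LYP-D3(BJ)/def2-SVP in the gas phase. The first single point gives a reaction energy that comes to 10.2 kcal/mol in electronic energy between the separate, relaxed molecules of the two sides at B3LYP/6-31G(d)//B3LYP-D3(BJ)/def2-SVP in the gas phase. The second single point has a reaction energy that comes to 19.5 kcal/mol in electronic energy between the separate, relaxed molecules of the two sides at PBE0-D3(BJ)/def2-TZVP//B3LYP-D3(BJ)/def2-SVP in the gas phase.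

Back to the saddle point, and the shifts in the same order. For the first single point, with B3LYP-D3(BJ)/def2-SVP as the reference, B3LYP/6-31G(d)//B3LYP-D3(BJ)/def2-SVP moves the barrier, counted from the reactant at its lowest located minimum, by no more than 0.4 kcal/mol, in electronic energy in the gas phase: the two values count as about the same. For the second single point, with B3LYP-D3(BJ)/def2-SVP as the reference, PBE0-D3(BJ)/def2-TZVP//B3LYP-D3(BJ)/def2-SVP gives a barrier, counted from the reactant at its lowest located minimum, that is 4.3 kcal/mol higher, in electronic energy in the gas phase. Outside that comparison, for steps of this kind the more reliable ωB97M-V/def2-TZVP puts the reaction energy about 10 kcal/mol lower than PBE0-D3(BJ)/def2-TZVP does, which would make it about +10 kcal/mol for this step.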